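`C[C:9](C)=[S+:6][O-:2].C[C:5]#[C:4]c1ncco1`

Right, structures. I start with what is drawn. In the sulfur partner, C9 carries two methyl groups and a double bond to S6. S6 has the formal positive charge. O2 is bonded to S6 and has the formal negative charge. That gives me a chain of three atoms, C9, S6 and O2, with a carbon at one end and an oxygen at the other. In the other partner, a triple bond joins C4 and C5. C5 carries a methyl group. C4 carries a five-membered ring that holds one nitrogen and one oxygen, and it is attached through the ring carbon between those two atoms. So the two ends of the triple bond carry different groups.

Here is the step as drawn: `C[C:9](C)=[S+:6][O-:2].C[C:5]#[C:4]c1ncco1>>C[C:9]1(C)[S:6][O:2][C:5](C)=[C:4]1c1ncco1`.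

The step drawn here, read from left to right, is a 1,3-dipolar cycloaddition of a sulfine (a thiocarbonyl oxide) to an alkyne.

Now I read the right-hand side. C9-C4 forms. O2-C5 forms. That makes two new bonds, and I hold on to which end goes where: the ring-bearing C4 ends up on carbon, the methyl-bearing C5 on oxygen. C4-C5 drops to a double bond. C9-S6 drops to a single bond. The formal charges are gone from the drawing. The ring drawn in the product has five atoms: C9, S6, O2, C5 and C4. C9 keeps both methyl groups and now has four single bonds. C4 has C5, C9 and the attached ring as neighbours. C5 has C4, O2 and its methyl group. That settles the bookkeeping.

Three things stay open. Where on the path does the transition state lie? How high is the barrier? Do the two new bonds change together or one after the other?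

I will follow the new bonds by length and by bond order. By bond order is meant the Wiberg bond order in the IAO basis. I also need a yardstick for the energy. Unless something else is named, an energy here is an electronic energy at B3LYP-D3(BJ)/def2-SVP in the gas phase, and a barrier is counted from the complex of the two partners.

On to the path. I look at two gaps, the one between C9 and C4 and the one between O2 and C5. 3% into the stretch of the path in which the bonds change, the electronic energy at B3LYP-D3(BJ)/def2-SVP in the gas phase stands at 13.5 kcal/mol above the complex of the two partners; C9-C4 is 2.76 Å long (bond order 0.04), O2-C5 is 2.44 Å long (0.07).

Next I want the top of the climb. The transition state comes at 39% of the stretch of the path in which the bonds change. The step has a barrier in electronic energy above the complex of the two partners at B3LYP-D3(BJ)/def2-SVP in the gas phase that comes to 22.1 kcal/mol. Beside it stands a barrier in electronic energy above the complex of the two partners at ωB97M-V/def2-TZVP//B3LYP-D3(BJ)/def2-SVP in the gas phase that comes to 28.0 kcal/mol. Judged by how far the bond changes have come, the transition state is early.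

Now I set the two new bonds against each other. O2-C5 and C9-C4 are about equally far along at the transition state. Counted bond by bond, C9-C4 is half changed at 54% of the stretch of the path in which the bonds change, and O2-C5 is half changed at 52% of that stretch. Does the profile break into parts? The path has a single stage.

I check the same two gaps once more, at a point on the far side of the top.

99% into the stretch of the path in which the bonds change, the electronic energy at B3LYP-D3(BJ)/def2-SVP in the gas phase stands at 29.2 kcal/mol below the complex of the two partners; C9-C4 is 1.68 Å long (bond order 0.92), O2-C5 is 1.38 Å long (1.05). At 99% of that stretch the path is not yet at its end: the energy there lies 22.2 kcal/mol above the minimum at the product end of the path. The step carries a -51.4 kcal/mol reaction energy in electronic energy between the minima at the two ends of the path at B3LYP-D3(BJ)/def2-SVP in the gas phase. Oxidised sulfur needs a larger basis than def2-SVP. B3LYP-D3(BJ)/def2-SVP puts this step's reaction energy too low: on the same geometries ωB97M-V/def2-TZVP gives -44.6 kcal/mol.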